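`CC(C)C[C@H:7]1[CH:6]=[CH:1][CH2:2][S:8]1(=O)=O`

Notes for later, starting from the drawing. S8 carries two oxo groups and stands in the ring between C7 and C2; C7 carries an isobutyl group and one hydrogen, and C2 carries two hydrogens. The whole step as drawn: `CC(C)C[C@H:7]1[CH:6]=[CH:1][CH2:2][S:8]1(=O)=O>>CC(C)C/[CH:7]=[CH:6]/[CH:1]=[CH2:2].O=[S:8]=O`. The step drawn here, read from left to right, is a cheletropic loss of sulfur dioxide from a 3-sulfolene to a diene.

The reactant `CC(C)C[C@H:7]1[CH:6]=[CH:1][CH2:2][S:8]1(=O)=O` is a five-membered ring made of S8, C7, C6, C1 and C2. Its one carbon-carbon double bond joins C6 and C1, and each of these two carbons bears one hydrogen and no other substituent. Both carbons bonded to sulfur are saturated, and each has an alkene carbon as its neighbour in the ring: C6 for C7, C1 for C2. The substitution is one-sided. The isobutyl group is on C7, C2 is a plain methylene, and C7 is a stereocentre as drawn. So the two carbon-sulfur bonds of the ring are different as drawn: one goes to a substituted carbon, the other to an unsubstituted one.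

In this step C7-S8 breaks and C2-S8 breaks, and S8 departs with its two oxygens as `O=S=O`. C7-C6 rises to a double bond, C1-C2 rises to a double bond, and C6-C1 drops to a single bond. The organic product `[CH2:2]=[CH:1]/[CH:6]=[CH:7]/CC(C)C` is an open chain with its two new double bonds joined through C6-C1. The double bond at C7 is drawn trans, C7 now bears the isobutyl group and one hydrogen as an alkene carbon, and C2 is a terminal methylene.

Both barriers are electronic energies in the gas phase, counted from the reactant at its lowest located minimum, on geometries from B3LYP-D3(BJ)/def2-SVP. This step's barrier is 19.2 kcal/mol at B3LYP-D3(BJ)/def2-SVP and 22.9 kcal/mol at B3LYP-D3(BJ)/def2-TZVP: it moves by +3.7 kcal/mol. In its class, 477 steps computed alike, the same change comes to +5.2 kcal/mol in the median and to between +3.7 kcal/mol and +6.3 kcal/mol in eight of ten: this step lies at the lower edge of that span. What to allow for on a next step of this class computed alike: 1.5 kcal/mol around the barrier at B3LYP-D3(BJ)/def2-SVP with the class's median added, as in eight of ten or more of these steps. For this step the sum is 24.4 kcal/mol and the barrier at B3LYP-D3(BJ)/def2-TZVP 22.9 kcal/mol: 1.5 kcal/mol apart, within the allowance. On the same geometries the more reliable ωB97M-V/def2-TZVP gives this step a barrier of 32.2 kcal/mol.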